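The thiadiazoline ring at the end of the chain, with its methyl and its propanoyl groups, stays the same on both sides of this step, and the same ligands stay on the cobalt. Here is the step: `[CoH:1]<-1(<-[C-:4]#[O+])(<-[P:5](C)(C)c2ccccc2)(<-[C-]#[O+])<-[CH2:3]=[CH:6]1CC[C@@]1(N(C(=O)CC)N=C(NC(CC)=O)S1)C>>[Co:1](<-[C-]#[O+])(<-[P:5](C)(c1ccccc1)C)([CH2:3][CH2:6]CC[C@@]1(C)SC(=NN1C(=O)CC)NC(CC)=O)<-[C-:4]#[O+]`.

The step is a hydride shift from cobalt to the inner carbon of a bound alkene. At the start Co1 bears dimethylphenylphosphine and two carbon monoxide ligands. At the start the alkene is already lined up with the bond from Co1 to H1. On Co1, P5 starts beside H1, and at the end it still stands beside H1. Both energies and geometries stem from OrbMol v2 (a neural network potential); OrbMol v2 approximates ωB97M-V/def2-TZVPD, and a small network taught at that level on similar steps corrected geometries and energies alike. All three points were computed as singlets. Forms with the ligands rearranged were not computed.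

The forecaster was given the drawing, the kind of step, the method and a note on the starting form, but no number. The forecaster judged that H1 sat on an electron-rich metal, fed by the phosphine and only partly drained by the carbon monoxide ligands, and that H1 had only to slide onto C6 while C3 stayed on the metal and tightened into a full sigma bond. It reasoned that such hydrogen shifts go easily, a round hydrogen orbital being able to bond in both directions at once, and it expected a low barrier. It then raised that estimate a little for the chain on C6, for the phosphine pressing on the moving hydrogen, and for the phosphine's donation, which it expected to hold the alkene more firmly. The forecaster reasoned that the product, short of electrons at a vacant site on cobalt, could win back part of the loss by leaning a carbon-hydrogen bond at C6 toward the metal. It judged that the new carbon-hydrogen and cobalt-alkyl bonds, paid for with the alkene bond and the hydride, gave a moderate release of energy. It expected an early to central saddle point, a three-centre arrangement with the bond from Co1 to H1 stretched only slightly and H1 still far from C6.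

Gas-phase electronic energy is meant, counted from the first minimum. The step crosses a 2.2 kcal/mol barrier. A single starting conformer lies behind the barrier. For the barrier the forecast came to 7.0 kcal/mol, 4.8 kcal/mol too high. The step ends 7.7 kcal/mol below its start. The guess for the end minus the start, -5.0 kcal/mol, came out 2.7 kcal/mol too high. One barrier of the step, forward or back, is near the error of the method. Zero-point energy is left out of the electronic energies, and a hydrogen moves in this step.

Now for the moving hydrogen. C6-H1 forms, and Co1-H1 and Co1-C6 pass into an agostic contact. C6-H1 is 1.66 Å at the top and 1.18 Å at the finish. The forecast of 1.65 Å for C6-H1 in the transition structure came out 0.01 Å too short. At the top Co1-H1 is 1.50 Å; it is 1.48 Å at the outset and 1.72 Å at the finish. On Co1-H1 at the saddle the forecaster offered 1.54 Å, which is 0.04 Å too long. Co1-C6 is 2.15 Å at the top, against 2.27 Å at the outset and 2.22 Å at the finish. At the end H1 and C6 are held by Co1 in an agostic contact that is not drawn.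

The alkene carbons and the remaining ligands complete the picture. Co1-C3 is 2.06 Å at the top and 1.96 Å at the finish, and C6-C3 is 1.40 Å at the top, against 1.36 Å at the outset and 1.50 Å at the finish. At the top the angle C3-Co1-H1 comes to 87°, and the angle Co1-H1-C6 is 86° at the top. At the outset Co1-C4 is 1.76 Å, at the top 1.76 Å, at the finish 1.78 Å.

Keep the limits in your notes as well. No other reactive group of the molecule was examined. The other steps of the cycle were not computed. Which carbon ends on cobalt was set by the drawing and not found by the calculation.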